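`COc1cccc([S@:2]([CH2:7][CH:9]=[CH2:1])=[O:8])c1`

C1-O8 and C7-S2 are the two bonds to look for in this drawing: `COc1cccc([S@:2]([CH2:7][CH:9]=[CH2:1])=[O:8])c1>>COc1cccc([S:2][O:8][CH2:1][CH:9]=[CH2:7])c1`.

The step drawn here, read from left to right, is a [2,3]-sigmatropic rearrangement of an allylic sulfoxide or selenoxide (the Mislow-Evans type).

What is the molecule on the left? It is an allyl aryl sulfoxide, `[CH2:1]=[CH:9][CH2:7][S@:2](=[O:8])c1cccc(OC)c1`. S2 carries O8 as a doubly bonded oxygen, the aryl ring and the allyl chain, and it is drawn as a stereocentre. The aryl ring bears a methoxy group meta to S2. The chain runs from S2 through the methylene C7 to the methine C9 and on to the methylene end C1, with a double bond between C9 and C1.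

What stands on the right? It is an allyl sulfenate ester, `[CH2:7]=[CH:9][CH2:1][O:8][S:2]c1cccc(OC)c1`. S2 has two neighbours here, the aryl ring and O8, and no stereocentre is drawn at it.

Which bonds are new and which are gone? C1-O8 is the new bond on the product side, and C7-S2 is gone. C9-C7 rises to a double bond, which leaves C7 as the methylene end of the chain. C1-C9 drops to a single bond, and S2-O8 drops to a single bond.

Which atoms take part in the ring? At the transition state, S2, O8, C1, C9 and C7 form a ring of five atoms.

A reaction energy is the difference between the reactant and the product, each at its lowest located minimum; both levels are run on one set of geometries, from B3LYP-D3(BJ)/def2-SVP; the energies are electronic, in the gas phase.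

For this step the calculation gives a reaction energy of -9.2 kcal/mol at B3LYP-D3(BJ)/def2-SVP and of 2.6 kcal/mol at B3LYP-D3(BJ)/def2-TZVP, a shift of +11.8 kcal/mol; so the reaction energy changes sign with the level.

Among the 139 steps counted for this class, the median shift is +11.6 kcal/mol, with eight of ten between +6.5 kcal/mol and +13.0 kcal/mol; this step, one of those counted, lies inside that span.

For a further step of this class, its reaction energy at B3LYP-D3(BJ)/def2-SVP plus 11.6 kcal/mol stands for the one at B3LYP-D3(BJ)/def2-TZVP, usually to within 5.1 kcal/mol, that span's farthest reach from its median; what the margin covers is the shift's spread among the counted steps, not the error of either level.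

Applied to this step, the rule turns -9.2 kcal/mol into 2.4 kcal/mol (plus 11.6 kcal/mol), against 2.6 kcal/mol at B3LYP-D3(BJ)/def2-TZVP, 0.2 kcal/mol away, inside the margin.

How often such an estimate holds was counted on some computed cases of the class; for further cases it may hold less often.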